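`COC(=O)[CH:5]=[N+:3]=[N-:1].CCC[C:8]#[C:6]C`

Let us start with the ring of five atoms on the board: C5, N3, N1, C6 and C8. The reaction as we draw it is `COC(=O)[CH:5]=[N+:3]=[N-:1].CCC[C:8]#[C:6]C>>CCC[C:8]1=[C:6](C)[N:1]=[N:3][C@H:5]1C(=O)OC`. The step drawn here, read from left to right, is a 1,3-dipolar cycloaddition of a diazo compound to an alkyne.

On the left, C5 carries a hydrogen and the ester group and is joined to N3, and N3 is joined to the terminal nitrogen N1. N3 bears the formal positive charge, N1 the formal negative charge. The second molecule is an internal alkyne: C6 carries a methyl group, C8 a chain of three carbons. On the right, those two charges are gone and the five atoms are closed into a ring, with the ester group still on C5, the methyl group on C6 and the chain on C8. Two bonds form, C5-C8 and N1-C6. C5-N3 drops to a single bond. C8-C6 is drawn triple on the left and double on the right. N3-N1 is drawn double on both sides.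

Some things stay open, and we take them one at a time as we walk from the left of the drawing to the right. Before any number goes on the board, we fix our terms. Unless something else is named, an energy here is an electronic energy at B3LYP-D3(BJ)/def2-SVP in the gas phase and a barrier is counted from the complex of the two partners. By bond order is meant the Wiberg bond order in the IAO basis, by charge the IAO charge.

Where on the path does the transition state lie? 33% of the stretch of the path in which the bonds change lies before the transition state. To see the atoms at that point we read the pairs C5 with C8 and N1 with C6. 33% into the stretch of the path in which the bonds change, the electronic energy at B3LYP-D3(BJ)/def2-SVP in the gas phase stands at 25.1 kcal/mol above the complex of the two partners; C5-C8 is 2.27 Å long (bond order 0.29), N1-C6 is 2.22 Å long (0.29).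

How high is that climb? The calculation finds a barrier that comes to 25.1 kcal/mol in electronic energy above the complex of the two partners at B3LYP-D3(BJ)/def2-SVP in the gas phase. Beside it stands a barrier that comes to 27.3 kcal/mol in electronic energy above the complex of the two partners at ωB97M-V/def2-TZVP//B3LYP-D3(BJ)/def2-SVP in the gas phase.

And how far have the two forming bonds come at the transition state? The two forming bonds have made 28% of their change in bond order at the transition state, on average: by that measure (under 40% early, over 60% late) it is early; where it lies on the way, in per cent of the stretch, is another measure. The path runs in one stage.

We return to the same pairs, C5 with C8 and N1 with C6. 99% into the stretch of the path in which the bonds change, the electronic energy at B3LYP-D3(BJ)/def2-SVP in the gas phase stands at 26.4 kcal/mol below the complex of the two partners; C5-C8 is 1.57 Å long (bond order 0.96), N1-C6 is 1.54 Å long (1.00). At 99% of that stretch the path is not yet at its end: the energy there lies 10.3 kcal/mol above the minimum at the product end of the path. The step has a reaction energy that comes to -36.7 kcal/mol in electronic energy between the minima at the two ends of the path at B3LYP-D3(BJ)/def2-SVP in the gas phase.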